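How high is the barrier for this ring to leave its resting shape? Take the drawing first: `C(CC)n1c(=O)n(c2[nH][c:9]([n:7]c2c1=O)[C@H:6]1[CH2:1][CH2:4][CH2:5][C@@H:3]([NH2:8])[CH2:10]1)CCC`. The source of both geometries and energies is a neural network potential named OrbMol v2. The moving part is the carbon ring C6-C1-C4-C5-C3-C10, and everything else hangs from it. What happens here is a cyclohexane ring passing out of its chair. Follow the ring around: C6 bonds to C1 and C10, C3 bonds to C5 and C10, and C4 sits between C1 and C5. C1, C4 and C5 are plain methylene carbons, and C10 is the lone methylene carbon between the two substituted atoms. C6 holds C9, a carbon of an imidazole ring fused to a pyrimidine dione, with a propyl chain on each nitrogen of the pyrimidine ring. C3 holds the amino nitrogen N8, and a hydrogen on that nitrogen is called H8 here. N7 is the imidazole nitrogen bonded to C9, and it bears no hydrogen of its own. Count along the bonds from N8 to N7 and you pass C3, C10, C6 and C9. Both C6 and C3 are stereocentres, and the motion leaves their configurations untouched.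

The drawing leaves several matters open. How do the groups on C6 and C3 stand on the ring at the start? What shape does the ring reach? Does H8 stay near N7 along the way? And what does the climb cost?

In the chair, C9 on C6 is axial and N8 on C3 is axial. The path starts from this chair, which need not be the lower one. A chair stands at the start and a twist-boat at the end. In the chair the total pucker of the ring is 0.55 Å, at the top of the barrier 0.56 Å, in the twist-boat 0.77 Å. The contact H8···N7 runs from 2.1 Å in the chair to 2.4 Å at the top of the barrier and to 3.9 Å in the twist-boat. The potential imitates ωB97M-V in def2-TZVPD.

Now for the energies, the answer to your question. Gas-phase electronic energy is meant, measured from the starting minimum. The ring pays a climb of 7.0 kcal/mol to the saddle point. The barrier comes from a single starting conformer. Counted from the start, the final form is 2.9 kcal/mol higher. From the twist-boat the ring faces a barrier of 4.1 kcal/mol for the way back. The inverted chair lies beyond this step and was not calculated.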